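Take the step as drawn, `CC(C)C[C:1]1=[CH:8][CH2:5][C:6](=O)[O:4][C@H:7]1C>>CC(C)C/[C:1]([CH:8]=[CH2:5])=[CH:7]\C.O=[C:6]=[O:4]`, and you can name the bonds at once: C5-C6 breaks and C7-O4 breaks. Walk round the ring of `CC(C)C[C:1]1=[CH:8][CH2:5][C:6](=O)[O:4][C@H:7]1C` and you pass C1, C8, C5, C6, O4 and C7, six atoms in all, with C7 joined to C1. Which bonds are left to change? C5-C8 rises to a double bond, C1-C7 rises to a double bond, O4-C6 rises to a double bond, and C8-C1 drops to a single bond. No new bond forms between atoms that were apart. The ring opens, then, into two molecules: `O=[C:6]=[O:4]`, made of C6 and its two oxygens, and the diene `[CH2:5]=[CH:8]/[C:1](=[CH:7]/C)CC(C)C`, which keeps the isobutyl group on C1 and the methyl group on C7. As drawn, from left to right, this step is a retro-hetero-Diels-Alder loss of carbon dioxide from a 3,6-dihydro-2-pyranone to a diene.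

Two questions are open for you now. How high is the saddle point on the way there? And how far does that number differ from one level to another? The saddle point and the minima on both sides were optimised at B3LYP-D3(BJ)/def2-SVP in the gas phase, and every other level you meet here is a single point on those structures. What follows is electronic energy at B3LYP-D3(BJ)/def2-SVP in the gas phase wherever nothing else is named, with each barrier counted from the reactant at its lowest located minimum.

Start where the structures were found: the calculation finds a barrier of 35.8 kcal/mol in electronic energy above the reactant at its lowest located minimum at B3LYP-D3(BJ)/def2-SVP in the gas phase. And the two sides of the reaction? Between them stands a 4.2 kcal/mol reaction energy in electronic energy between the separate, relaxed molecules of the two sides at B3LYP-D3(BJ)/def2-SVP in the gas phase.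

Now go through the other levels by name, and take the neighbour of that name to begin with. What does it give you? The single point there yields a barrier of 36.8 kcal/mol in electronic energy above the reactant at its lowest located minimum at B3LYP/6-31G(d)//B3LYP-D3(BJ)/def2-SVP in the gas phase. For the two sides you get a 1.3 kcal/mol reaction energy in electronic energy between the separate, relaxed molecules of the two sides at B3LYP/6-31G(d)//B3LYP-D3(BJ)/def2-SVP in the gas phase.

Turn to the next name on your list. The saddle point now carries a barrier of 39.1 kcal/mol in electronic energy above the reactant at its lowest located minimum at PBE0-D3(BJ)/def2-TZVP//B3LYP-D3(BJ)/def2-SVP in the gas phase. Beside it comes a 6.3 kcal/mol reaction energy in electronic energy between the separate, relaxed molecules of the two sides at PBE0-D3(BJ)/def2-TZVP//B3LYP-D3(BJ)/def2-SVP in the gas phase. What is the shift against the level of the geometry? In electronic energy in the gas phase, the change from B3LYP-D3(BJ)/def2-SVP to PBE0-D3(BJ)/def2-TZVP//B3LYP-D3(BJ)/def2-SVP raises the barrier, counted from the reactant at its lowest located minimum, by 3.3 kcal/mol.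

One name remains, so ask it the same three things. Its single point delivers a barrier of 42.3 kcal/mol in electronic energy above the reactant at its lowest located minimum at M06-2X/6-311+G(d,p)//B3LYP-D3(BJ)/def2-SVP in the gas phase. For the two sides you read a 4.4 kcal/mol reaction energy in electronic energy between the separate, relaxed molecules of the two sides at M06-2X/6-311+G(d,p)//B3LYP-D3(BJ)/def2-SVP in the gas phase. And the shift? In electronic energy in the gas phase, the change from B3LYP-D3(BJ)/def2-SVP to M06-2X/6-311+G(d,p)//B3LYP-D3(BJ)/def2-SVP raises the barrier, counted from the reactant at its lowest located minimum, by 6.5 kcal/mol.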